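Question: in the fragmentation `[H]/N=[C:6](\C)[C@H:9](C)[CH2:5][O:2]C>>C[CH:9]=[CH2:5].[H]/N=[C:6](\C)[O:2]C`, which bonds change, what does the saddle point look like, and how high is the barrier?

Read the structures as drawn. In the reactant `[H]/N=[C:6](\C)[C@H:9](C)[CH2:5][O:2]C` the imine carbon C6 carries a methyl group and the imine nitrogen, and it is bonded to C9. C9 bears a methyl group and a hydrogen, and its other neighbour is the methylene carbon C5. C5 is bonded to O2, the oxygen of a methoxy group. The products are `C[CH:9]=[CH2:5]` and `[H]/N=[C:6](\C)[O:2]C`. Setting the two sides next to each other, C6-O2 forms, C9-C6 breaks and C5-O2 breaks, and C9-C5 rises to a double bond. The reacting atoms C6, C9, C5 and O2 make a ring of four atoms at the transition state.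

The forecaster reasoned that breaking two sigma bonds in a tight four-centre ring should cost a great deal of energy. It reasoned that the unsaturated carbon C6 could accept the oxygen lone pair and that this would take something off the cost. The forecaster judged the departure of O2 from the primary carbon C5 to be the hard part and expected that bond to be strongly stretched. The forecaster pictured O2 as having only begun to bond to C6. The forecaster concluded that C5-O2 would have lost much of its order and would be the further along of the two.

The RGD1 data set gives the saddle point and the energies: electronic energies at B3LYP-D3/TZVP in the gas phase, each side as the set optimised it, each molecule on its own. Ours, on the set's geometries, are the bond orders (Wiberg, IAO basis) and the IAO charges, at B3LYP-D3(BJ)/def2-SVP. The set assigned the saddle point to this reaction with a trained classifier, and it reports no path followed from it at a DFT level.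

How long are the three bonds in the ring? The optimised saddle point has C6-O2 at 1.62 Å and C9-C6 at 1.92 Å and C5-O2 at 1.86 Å at the transition state. For the new bond to oxygen, the forecast of 1.90 Å for C6-O2 is 0.28 Å longer than the calculated value. The forecast of 2.10 Å for C5-O2 is 0.24 Å longer than the calculated value.

How far has each bond come? In shares of the change, C6-O2 stands at 61% of its change in bond order, and C5-O2 stands at 54% of its change in bond order. As to these two bonds set side by side, the blind forecast that C5-O2 would be further along than C6-O2 at the transition state has the numbers leaning against it: they put C6-O2 ahead, though not by enough on every measure for a firm call. For the carbon-carbon bond, C9-C6 stands at 48% of its change in bond order at the transition state. On average the three forming and breaking bonds stand at 54% of their change in bond order, and this is a central transition state.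

How high is the saddle point? The calculation finds a barrier above the reactant that comes to 73.9 kcal/mol. On this height, the blind forecast of 82.0 kcal/mol for the barrier lies 8.1 kcal/mol over the calculated value. The two sides differ by a 9.5 kcal/mol reaction energy. The way back has a reverse barrier above the separate products that comes to 64.4 kcal/mol.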